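`CC(=O)c1ccc([C:7]2=[C:5](Cl)[C:9](=[O:3])[C:10](=[O:8])[O:1]2)cc1>>CC(=O)c1ccc([C:7]([C:5](Cl)=[C:9]=[O:3])=[O:1])cc1.[C-:10]#[O+:8]`

`CO[C:7]1=[C:5](Cl)[C:9](=[O:3])[C:10](=[O:8])[O:1]1>>CO[C:7]([C:5](Cl)=[C:9]=[O:3])=[O:1].[C-:10]#[O+:8]`

The pair shown is made of two reactions of a single class: from left to right as drawn, a loss of carbon monoxide from a furan-2,3-dione to an alpha-oxoketene each time.

Both the 4-acetylphenyl member and the methoxy member have the same core on the left-hand side: a five-membered ring of four carbons and one oxygen. Within it, O1 links C7 and C10, C7 is double-bonded to C5, C5 carries a chlorine, and C9 and C10 are neighbouring carbonyl carbons, with O3 on C9 and O8 on C10. The right-hand side of each member holds two separate molecules: an open-chain alpha-oxoketene and carbon monoxide. The ring is gone. In both members O1-C10 breaks and C10-C9 breaks, and no new bond joins atoms that were apart on the left. C10 and O8 make up the carbon monoxide, with a triple bond between them where the left-hand side has a double bond. In the open chain, O1-C7 rises to a double bond, C9-C5 rises to a double bond, and C5-C7 drops to a single bond.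

The one group changed is the group on C7: 4-acetylphenyl in the 4-acetylphenyl member, methoxy in the methoxy member. On both sides it sits directly on C7, an atom whose bonds change, and C7 is bonded to O1, one end of a broken bond. The atom attached to C7 is a benzene ring carbon in the 4-acetylphenyl member and the methoxy oxygen in the methoxy member. The acetyl part sits para on the benzene ring, further off.

In the solvent model no structure is relaxed again: reactants and products stand as optimised in the gas phase; right-hand side less left-hand side, taken between the separate, relaxed molecules of the two sides: that is either member's reaction energy; the reaction energies compared are electronic ones, from the single level B3LYP-D3(BJ)/def2-SVP; reaction energies are ranked with their signs, the more negative being the lower, and not ranked at 1.0 kcal/mol or less apart.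

For the reaction energy in the gas phase the calculation returns 28.8 kcal/mol for the 4-acetylphenyl member and 12.9 kcal/mol for the methoxy member: the methoxy member is lower in reaction energy by 15.9 kcal/mol.

In a conductor-like polarizable continuum model of toluene the reaction energy of the 4-acetylphenyl member is 29.8 kcal/mol and that of the methoxy member 14.7 kcal/mol: the methoxy member is lower in reaction energy by 15.1 kcal/mol.

On paper, the methoxy member's reaction forwards and the 4-acetylphenyl member's backwards add up to an exchange, whose energy is the methoxy member's reaction energy less the 4-acetylphenyl member's.

On going from the gas phase to the conductor-like model of toluene the reaction energy of the 4-acetylphenyl member shifts by +1.0 kcal/mol, the one of the methoxy member by +1.8 kcal/mol; the difference between the two changes by 0.8 kcal/mol, from -15.9 kcal/mol to -15.1 kcal/mol.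

Within the class (341 counted pairs from 235 reactions), 0.2 kcal/mol is the median size of a difference's change, 0.9 kcal/mol that of a reaction energy's shift; in eight pairs out of ten the change is 0.5 kcal/mol or less; 196 pairs can be ranked in the gas phase, and in the conductor-like model of toluene the ranking is unchanged in 190, reversed in none and lost, as too close, in 6; this pair is part of that count.

For one more pair from the class, the difference in the gas phase serves as the estimate in the conductor-like model of toluene, to within 0.5 kcal/mol eight times out of ten; the ranking is kept in 190 of 196 ranked pairs; the 0.2 kcal/mol of a difference compares with 0.9 kcal/mol for a reaction energy on its own: at least double; the counts compare one setting with the other and give no verdict on the continuum model.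

In this pair the difference changes by 0.8 kcal/mol, outside the rule's 0.5 kcal/mol; and the methoxy member keeps the lower reaction energy from the gas phase to the conductor-like model of toluene.

How often such an estimate holds was counted on some computed cases of the class; for further cases it may hold less often.

The gas-phase reaction energies are better taken from ωB97M-V/def2-TZVP, which on the same geometries gives +20.1 kcal/mol for the 4-acetylphenyl member and +6.2 kcal/mol for the methoxy member.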